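We start at the board with two drawings: `C[C:10](CO)([CH:3]=[C:2]=[O:6])[NH2:14]>>C/[C:10](CO)=[CH:3]\[C:2](=[O:6])[NH2:14]` is the first reaction and `O=[C:7]1[C:11](=[O:8])[CH2:1][CH:15]=[CH:4]1>>O=[C:7]=[CH:4][CH:15]=[CH2:1].[O+:8]#[C-:11]` is the second reaction. They share no molecule, and we take them one at a time.

The first reaction takes in one molecule, `C[C:10](CO)([CH:3]=[C:2]=[O:6])[NH2:14]`. We read it from the centre outwards. C10 is a carbon with four different neighbours: a methyl group, a hydroxymethyl group, the amino nitrogen N14, and C3. C3 carries one hydrogen and is the inner end of a ketene: it is drawn double-bonded to C2, and C2 is drawn double-bonded to O6. What we have, then, is an amine and a ketene in one molecule, with C10 and C3 lying between the nitrogen and the ketene carbon. Now we look at the product, `C/[C:10](CO)=[CH:3]\[C:2](=[O:6])[NH2:14]`. N14 has left C10 and sits on C2. In bonds: C2-N14 forms and C10-N14 breaks. C2-C3 drops to a single bond, and C10-C3 rises to a double bond. The methyl and hydroxymethyl groups stay on C10, the hydroxyl group keeps its hydrogen, and N14 keeps both of its hydrogens. At the end there is a primary amide at C2, with O6 its carbonyl oxygen, joined to an alkene between C3 and C10; the ketene and the amine are gone. At the transition state four of the five labelled atoms, namely C2, C3, C10 and N14, form a ring, and O6 stands outside it. How high does the saddle point stand, and what does each kind of energy make of it?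

The level is ωB97M-V/def2-TZVP on geometries from B3LYP-D3(BJ)/def2-SVP in the gas phase throughout; each barrier is counted from the minimum at the reactant end of the path. Zero-point and thermal terms come from the frequencies at B3LYP-D3(BJ)/def2-SVP, at 298.15 K. The first reaction's barrier in kcal/mol: electronic energy 39.3; with zero-point energy 38.2; enthalpy 37.7; free energy (harmonic, 1 atm) 38.6; free energy (low modes after Grimme, 1 M) 38.5.

The second reaction also takes in one molecule, `O=[C:7]1[C:11](=[O:8])[CH2:1][CH:15]=[CH:4]1`. It is a five-membered ring made of carbon alone. We go round it. C7 is a ketone carbon with an unlabelled oxygen. C11 beside it is another ketone carbon, with O8. Then comes the methylene C1, then C15 and C4, each with one hydrogen and drawn with a double bond between them, and C4 is bonded to C7. On the product side we find two molecules, `O=[C:7]=[CH:4][CH:15]=[CH2:1]` and `[O+:8]#[C-:11]`. C11 lets go of its two ring neighbours: C11-C1 breaks and C11-C7 breaks. C11 and O8 leave as carbon monoxide, and C11-O8 rises to a triple bond. In the four carbons that remain the double bonds move along: C1-C15 rises to a double bond, C15-C4 drops to a single bond, and C4-C7 rises to a double bond. C7 keeps its oxygen, and with a double bond on either side it is now a ketene carbon. C1 has turned from a ring methylene into the terminal methylene of a vinyl group. What is there at the end is a vinyl-substituted ketene and carbon monoxide; the ring and both ketones are gone. At the transition state five of the six labelled atoms form a ring, and O8 stands outside it.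

From electronic energy to free energy, the second reaction's barrier in kcal/mol reads 42.6, 39.3 (zero-point energy added), 40.1 (enthalpy), 38.4 (free energy, harmonic, 1 atm), 38.4 (free energy, low modes after Grimme, 1 M).

Now we set the two drawings side by side. Each starts from one molecule, and each has a ketene in it, at opposite ends of the arrow: the first reaction uses one up, the second reaction makes one. The first reaction has an open chain with a nitrogen in it and moves a group from one carbon to another. The second reaction has a carbon ring that opens and sheds a diatomic molecule. In the one drawing a bond forms and a bond breaks; in the other two bonds break. Every hydrogen stays on the atom that bore it at the start. On the count of molecules and on hydrogen, the second reaction turns one molecule into two, the first reaction one into one; in neither is a hydrogen among the atoms whose bonds form or break.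

What does zero-point energy do to each barrier? In the calculation, zero-point energy shifts the second reaction's barrier by -3.3 kcal/mol and the first reaction's by -1.1 kcal/mol; 2.2 kcal/mol lies between the two steps, and the lower one is the second reaction's. And the step beyond the enthalpy? From enthalpy to free energy (harmonic, 1 atm) the first reaction's barrier shifts by +0.9 kcal/mol and the second reaction's by -1.7 kcal/mol; 2.6 kcal/mol lies between the two steps, and the higher one is the first reaction's. How do the two zero-point steps sit among other computed reactions of their kinds? Among the 5,363 computed reactions in which one molecule stays one the zero-point step has a median of -2.2 kcal/mol and its first and last tenth at -3.9 kcal/mol and -0.9 kcal/mol: the first reaction's, -1.1 kcal/mol, lies between these two tenths. For its partner on the board, -3.3 kcal/mol is the second reaction's zero-point step; the 1,588 computed reactions in which one molecule ends as more have a median of -4.2 kcal/mol, with the first tenth at -6.1 kcal/mol and the last at -2.3 kcal/mol: it lies between the two tenths. One change of convention remains between the last two entries of each list. From 1 atm to 1 M neither free-energy barrier moves: in each reaction one species becomes one saddle point. Which barrier stands over the other, and in which kind of energy? By the computed numbers, in electronic energy the second reaction's barrier is the higher by 3.3 kcal/mol; in free energy (low modes after Grimme, 1 M) the first reaction's is, by 0.1 kcal/mol: the order has turned round. We close with a count over many such pairs: the zero-point step is the lower for the reaction whose molecule ends as more, as in 66 of 100 pairs of this kind.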